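`CC/[C:11]([CH:6]=[CH2:4])=[CH:10]/[CH:3]=[CH:8]\[CH3:7]>>CC[C:11](=[CH:6]/[CH3:4])/[CH:10]=[CH:3]\[CH:8]=[CH2:7]`

`C[Si](C)(C)O/[C:11]([CH:6]=[CH2:4])=[CH:10]/[CH:3]=[CH:8]\[CH3:7]>>C[Si](C)(C)O[C:11](=[CH:6]/[CH3:4])/[CH:10]=[CH:3]\[CH:8]=[CH2:7]`

Read from left to right, both reactions drawn here are of one class: each is a [1,7]-sigmatropic hydrogen shift.

The ethyl member and the trimethylsiloxy member share one reacting skeleton: a conjugated triene whose chain of seven carbon atoms runs C4, C6, C11, C10, C3, C8, C7. The three double bonds of the reactant are C6-C4, C10-C11 and C8-C3. C4 is a methylene end, and C7 is the carbon of a methyl group on C8, with H7 among its hydrogens. In both reactions the H7-C7 bond breaks and the H7-C4 bond forms, so H7 passes from one end of the chain to the other. C7-C8, C3-C10 and C11-C6 each rise to a double bond, and C8-C3, C10-C11 and C6-C4 each drop to a single bond. The one group that differs stands on C11: an ethyl group in the ethyl member, and in the trimethylsiloxy member a trimethylsiloxy group, bound to C11 through its oxygen atom. C11 belongs to neither the forming nor the breaking bond and is next to neither C4 nor C7: C6 stands between it and C4, and C10, C3 and C8 between it and C7. Each product is again a conjugated triene, with a methyl group at C4, a methylene end at C7, and the group still on C11.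

Both kinds of energy are computed on one set of geometries, optimised at B3LYP-D3(BJ)/def2-SVP, with the harmonic frequencies from there; the two barriers have the same kind of zero: the reactant at its lowest located minimum; all barriers here come from one level, B3LYP-D3(BJ)/def2-SVP, in the gas phase; no lower barrier is named where the two lie within 1.0 kcal/mol; zero-point-corrected means that the zero-point energy of the harmonic vibrations is added to the electronic energy.

In electronic energy one finds a barrier of 22.9 kcal/mol for the ethyl member and of 24.7 kcal/mol for the trimethylsiloxy member; the gap is 1.8 kcal/mol, and the lower barrier is the ethyl member's.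

In the zero-point-corrected energy the barrier is 20.4 kcal/mol for the ethyl member and 22.3 kcal/mol for the trimethylsiloxy member: the ethyl member has the lower barrier, by 1.9 kcal/mol.

With the change of the kind of energy the ethyl member's barrier moves by -2.5 kcal/mol and the trimethylsiloxy member's by -2.4 kcal/mol: the gap (the trimethylsiloxy member's barrier less the ethyl member's) goes from +1.8 kcal/mol to +1.9 kcal/mol and so moves by 0.1 kcal/mol.

Taking the counted pairs of the class together, 164 pairs of 66 reactions, a single barrier moves by a median of 2.6 kcal/mol, the gap of a pair by a median of 0.1 kcal/mol, signs left aside; eight of ten gaps stay within 0.2 kcal/mol; counted over the 102 pairs whose gap is called in electronic energy: the same order in the zero-point-corrected energy in 97, the other order in none, too close to call in 5; this pair is one of those counted.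

Turning to a further pair of the class, take the gap in electronic energy as the estimate of the gap in the zero-point-corrected energy, usually to within 0.2 kcal/mol; a barrier by itself moves by 2.6 kcal/mol in the median, at least twice as far as a gap (0.1 kcal/mol); how true the harmonic treatment is lies outside these numbers.

The gap of this pair moves by 0.1 kcal/mol, which lies within the 0.2 kcal/mol that covers eight cases of ten; the order of the two holds, with the ethyl member the lower in electronic energy as in the zero-point-corrected energy.

How often such an estimate holds was counted on some computed cases of the class; for further cases it may hold less often.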